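We start with what is drawn on the board: `c1cc(/[CH:6]=[CH:9]/C(Nc2ccc(cc2)[N+]([O-])=O)=O)ccc1.[CH:5]1=[CH:7][CH:8]=[CH:2]C1.c1(c(Nc2ccccc2)c(Nc2ccccc2)c1=O)=O>>c1(ccc([N+]([O-])=O)cc1)NC([C@@H:9]1[C@@H:6](c2ccccc2)[C@@H:2]2[CH:8]=[CH:7][C@H:5]1C2)=O.O=c1c(=O)c(c1Nc1ccccc1)Nc1ccccc1`. On the left stand the substrate, an amide with a nitrophenyl group on its nitrogen, then the cyclopentadiene and the diphenylsquaramide. In the substrate, C9 carries the amide carbonyl group, C6 carries a phenyl group, and a double bond joins the two. In the cyclopentadiene the double bonds are C2-C8 and C7-C5, and a methylene group links C2 and C5. The diphenylsquaramide stands unchanged on both sides. On the right, C6-C2 and C9-C5 are new bonds. C9-C6, C2-C8 and C7-C5 drop to single bonds, and C8-C7 rises to a double bond. As drawn, the step is a Diels-Alder reaction of an unsaturated carbonyl compound with a squaramide beside it.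

The forecaster was given the drawings, the changing bonds, the method and the questions, and no number. The forecaster reasoned that the diphenylsquaramide would sit on the amide carbonyl oxygen and would draw electron density from the alkene. It thought that this help would be mild. The forecaster expected the nitrophenyl group to add only a remote effect. The phenyl group on C6 should work against reaction, because its conjugation with the alkene would be partly lost at the saddle point. The forecaster concluded that this alkene should be clearly slower than a simple acrylic amide. The forecaster argued that the carbonyl group would make C6 the more electrophilic end of the alkene. The phenyl group on C6 should partly oppose that polarisation. The forecaster expected a moderately asynchronous transition state, with C6-C2 the shorter forming bond and C9-C5 the longer.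

Now we turn to the calculation. Both energies and geometries rest on OrbMol v2 (a neural network potential). The potential stands in for ωB97M-V with def2-TZVPD. A small network trained on like steps at the potential's target DFT level corrected both geometries and energies. For the energies, the scale is gas-phase electronic energy, from the path's first minimum; in that minimum the molecules lie together as one complex.

The step carries a barrier that comes to 19.3 kcal/mol. The blind guess of 19.0 kcal/mol for the barrier was 0.3 kcal/mol too low. For the step as a whole we note an energy of reaction of -19.6 kcal/mol from the first minimum to the last, where the products remain together as one complex. One arrangement and conformer of the partners was followed, and a lower one may exist.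

Next we ask how far each bond has changed at the transition state. Bond orders are Wiberg's, from GFN2-xTB. The two forming bonds give us a bond order of 0.40 for C6-C2 at the saddle point and a bond order of 0.25 for C9-C5. The alkene bond shows a bond order of 1.39 for C9-C6. The bonds of the cyclopentadiene show a bond order of 1.41 for C2-C8, a bond order of 1.41 for C8-C7 and a bond order of 1.49 for C7-C5.

Now the distances. We write C6-C2 at 2.06 Å at the transition state, beside C6-C2 at 1.57 Å at the path's end. The blind forecast of 2.17 Å for C6-C2 in the transition structure proved 0.11 Å too long. The other forming bond shows a C9-C5 separation of 2.35 Å at the saddle point, beside a C9-C5 separation of 1.57 Å at the product end of the path. The blind forecast of 2.33 Å for C9-C5 at the saddle point proved 0.02 Å too short. Not drawn is a hydrogen bond at all three points, from a hydrogen on nitrogen of the diphenylsquaramide to a carbonyl oxygen (two bonds from C9). Not drawn is a hydrogen bond at all three points, from another hydrogen on nitrogen of the diphenylsquaramide to a carbonyl oxygen (two bonds from C9). The carbonyl group on the alkene lies under the diene (endo), and the other approach is not told here.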